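Notes to self: one saddle point, several barriers. Reading the atoms in `c12c(NC(=O)c3ccc(OC)cc3)n[nH]c1[n:6]cc(c2)Br.[CH3:4][Br:9]>>c1(ccc(C(=O)Nc2n[nH]c3[n+:6]([CH3:4])cc(cc23)Br)cc1)OC.[Br-:9]`, the substrate is a fused bicycle, a six-membered ring on a five-membered ring. N6 sits in the ring that bears the ring bromine. Its two neighbours are a ring carbon with one hydrogen and the fusion carbon, which also bears the nitrogen with the hydrogen. The bromine-bearing carbon comes right beyond that first neighbour. The amide with its methoxyphenyl group hangs on the five-membered ring. C4 carries three hydrogens and Br9. As drawn, the step is a substitution of halide by a pyridine-type ring nitrogen. Two bonds change: N6-C4 forms and C4-Br9 breaks. In the product N6 has a formal positive charge and Br9 stands alone as bromide.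

Open questions: how large is the barrier, which number deserves that name, and how far apart do the candidates lie? For everything below, barriers start from the separated molecules, as gas-phase electronic energy, except where stated. The energies and coordinates were computed with OrbMol v2 (a neural network potential). On that footing this step has a 31.4 kcal/mol barrier in electronic energy above the isolated molecules. The path was followed from one starting conformer.

Now the kind of energy. The treatment of low modes after Grimme gives each vibration an entropy between that of a harmonic oscillator and that of a free rotor, the softer the vibration the closer to the rotor, while zero-point energy and enthalpy stay harmonic. With that treatment, free energy (low modes treated after Grimme, at 298 K and 1 atm) instead of electronic energy lifts the barrier from the separated molecules by 12.1 kcal/mol. The same saddle point now carries a 43.5 kcal/mol barrier in free energy above the separate molecules.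

And the zero: the two separated molecules, or the pair they form? For the pair, the calculation gives a 33.3 kcal/mol barrier in electronic energy above the complex of the two partners. Put as a gap, counting from the complex of both partners instead of the separated molecules adds 1.9 kcal/mol to the electronic barrier. The free-energy entry for the pair is a 36.3 kcal/mol barrier in free energy above the complex of the two partners. The potential approximates ωB97M-V/def2-TZVPD.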